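Start with what sits on the reacting atoms, as the drawing has it: `CC(=O)[N-:4][N+:7](C)=[CH2:5].CN(C)[CH:6]=[CH2:1]>>CC(=O)[N:4]1[N:7](C)[CH2:5][C@H:6](N(C)C)[CH2:1]1`. The step drawn here, read from left to right, is a 1,3-dipolar cycloaddition of an azomethine imine to an alkene.

The azomethine imine is `CC(=O)[N-:4][N+:7](C)=[CH2:5]`. Its two reacting ends are N4 and C5, with N7 between them. N4 carries the formal negative charge and an acetyl group, which puts a carbonyl carbon right next to it. N7 carries the formal positive charge and one methyl group; it is joined to N4 by a single bond and to C5 by a double bond. C5 is a bare methylene end, with two hydrogens and no other neighbour than N7.

The alkene is `CN(C)[CH:6]=[CH2:1]`. C6 carries one hydrogen and a dimethylamino group, whose nitrogen holds two methyl groups. C1 is a bare methylene end as well, with two hydrogens. All the substitution of this alkene stands on one carbon, and the other carbon has none.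

Now the pairing as drawn. C5 joins C6, the carbon that bears the dimethylamino group, and the new bond is C5-C6. N4 joins C1, the unsubstituted end of the alkene, and the new bond is N4-C1. Two bonds form in the same step. C5-N7 drops to a single bond, and C6-C1 drops to a single bond.

Every atom of both molecules ends up in the product, `CC(=O)[N:4]1[N:7](C)[CH2:5][C@H:6](N(C)C)[CH2:1]1`. It holds a five-membered ring made of two nitrogens and three carbons. Walking round that ring gives N4, N7, C5, C6, C1 and back to N4. The acetyl group stays on N4, the methyl group stays on N7, and the dimethylamino group stays on C6. The formal charges on N4 and N7 are gone, and both nitrogens are neutral in the drawing. C6 now stands between two methylene carbons, C5 and C1, and it is drawn as a stereocentre. The transition state of this step has the endo shape.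

Energies are electronic, at B3LYP-D3(BJ)/def2-SVP in the gas phase, counted from the complex of the two partners; how far a bond has come means the share made of its change in Wiberg bond order between the path's two ends. This step's barrier is 21.0 kcal/mol and its reaction energy -27.0 kcal/mol. At the saddle point C5-C6 measures 2.17 Å (bond order 0.39) and N4-C1 measures 2.20 Å (bond order 0.33). At the saddle point the two forming bonds have come 37% of their way on the mean; its class, 120 steps computed alike, has a median of 31%, with eight of ten from 27% to 34%: this step lies over the upper end of that span. Halved at the median of their reaction energies, -37.5 kcal/mol, these steps show a median of 31% at the saddle points of the more downhill half and of 32% in the other half: within a point of each other: in this class the two halves do not part; this step is of the less downhill half. Its class beside two others computed alike, in the order of their median reaction energies; each gives that median and the median of how far the bonds have come at the saddle points: this step's class, 120 steps: -37.5 kcal/mol, 31%; a transfer of two hydrogens from formic acid to a carbonyl group, drawn as one step, 66 steps: -17.7 kcal/mol, 42%; a retro-hetero-Diels-Alder loss of carbon dioxide from a 3,6-dihydro-2-pyranone to a diene, 409 steps: -0.4 kcal/mol, 53%. Within 4 points of the median of this step's class: there lie eight of ten or more of its steps, and so much a next step of the class has to allow for.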